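We begin at the reactant end of the path, with both partners whole and every bond still the one that is drawn. Let us take this slowly and put the reaction on the board: `F[C:3][Cl:2].COC[SiH3:9]>>COC[SiH2:9][C@H:3](F)[Cl:2]`. On the left stands C3, a carbon with only two substituents, the fluorine and Cl2. Next to it is the silane: Si9 carries a methoxymethyl group and three hydrogens, and one of those three is named H9. As drawn, from left to right, this step is an insertion of a singlet carbene into the Si-H bond of a hydrosilane.

Reading across the arrow, we can see what has to happen to the named atoms. Two bonds form, C3-Si9 and C3-H9, and one breaks, Si9-H9. Both new bonds end on C3, and H9 changes partner from Si9 to C3. On the right C3 carries four substituents: the fluorine, Cl2, Si9 and the former H9. As drawn, the fluorine and Cl2 stay on C3. Si9 keeps the methoxymethyl group and its other two hydrogens, and that group is drawn alike on both sides of the arrow.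

The drawing tells us what to watch along the path, and we now need two conventions at the top of the board. The first is that energies are given in electronic energy at B3LYP-D3(BJ)/def2-SVP in the gas phase and a barrier is counted from the complex of the two partners, unless something else is named. The second is that charges are IAO charges and bond orders are Wiberg bond orders in the IAO basis.

Now we put our pens on C3, Si9 and H9: 1% into the stretch of the path in which the bonds change, the electronic energy at B3LYP-D3(BJ)/def2-SVP in the gas phase stands at 1.4 kcal/mol above the complex of the two partners; C3-Si9 is 2.83 Å long (bond order 0.10), C3-H9 is 2.39 Å long (0.04), Si9-H9 is 1.50 Å long (0.90).

Where does the transition state lie? The transition state comes at 69% of the stretch of the path in which the bonds change.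

How high is the climb to it? The calculation gives a barrier that comes to 6.5 kcal/mol in electronic energy above the complex of the two partners at B3LYP-D3(BJ)/def2-SVP in the gas phase. Beside it we write a barrier that comes to 7.6 kcal/mol in electronic energy above the complex of the two partners at ωB97M-V/def2-TZVP//B3LYP-D3(BJ)/def2-SVP in the gas phase.

How far have the three bonds around H9 come at that saddle point? At the transition state the three forming and breaking bonds stand, on average, at 41% of their change in bond order; under 40% counts as early and over 60% as late, so it is central; the per cent of the stretch measures something else, the place on the way.

The path has a single stage.

We go back to H9, between Si9 and C3, once more on the way toward the right-hand side of the arrow: 98% into the stretch of the path in which the bonds change, the electronic energy at B3LYP-D3(BJ)/def2-SVP in the gas phase stands at 18.6 kcal/mol below the complex of the two partners; C3-Si9 is 1.96 Å long (bond order 0.80), C3-H9 is 1.14 Å long (0.89), Si9-H9 is 2.04 Å long (0.05).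

The path goes on beyond the point at 98% of that stretch: the energy there is still 49.2 kcal/mol above the minimum at the product end of the path. In the calculation we have a reaction energy of -67.8 kcal/mol in electronic energy between the minima at the two ends of the path at B3LYP-D3(BJ)/def2-SVP in the gas phase.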